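Which bonds change in the step `N#C[C:8]#[N+:5][O-:7].CO/[CH:3]=[CH:2]/[N+](=O)[O-]>>CO[C@H:3]1[O:7][N:5]=[C:8](C#N)[C@@H:2]1[N+](=O)[O-]`, and how high is its barrier?

The answer starts with the groups on and next to the reacting atoms. In the nitrile oxide `N#C[C:8]#[N+:5][O-:7]`, C8 carries a cyano group and is joined by a triple bond to N5, and N5 carries O7. As drawn, N5 bears a formal positive charge and O7 a formal negative one. The chain C8, N5, O7 therefore has two ends, C8 and O7, and each of them has a free place for a new bond. In the alkene `CO/[CH:3]=[CH:2]/[N+](=O)[O-]`, C2 and C3 are joined by a double bond and each bears one hydrogen. C3 carries a methoxy group through its oxygen, and C2 carries a nitro group through its nitrogen.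

The product `CO[C@H:3]1[O:7][N:5]=[C:8](C#N)[C@@H:2]1[N+](=O)[O-]` shows how the ends pair up. C8 is bonded to C2, the carbon with the nitro group, and O7 is bonded to C3, the carbon with the methoxy group. Reading round the product gives C3, O7, N5, C8, C2 and back to C3, a five-membered ring in which the oxygen and the nitrogen are neighbours. The cyano group stays on C8, and the methoxy and nitro groups stay on their carbons. Two bonds form, C8-C2 and O7-C3, in the same step. N5 is neutral as drawn in the product, with a double bond to C8 and a single bond to O7, and O7 has lost its formal charge. The nitro group is unchanged as drawn.

No structure was relaxed in a solvent: each number there rests on single points at the gas-phase geometries and is set against the gas phase; energies are electronic, at B3LYP-D3(BJ)/def2-SVP, the barrier counted from the complex of the two partners; 0.5 kcal/mol or less counts as about the same. For this step the calculation gives a barrier of 14.9 kcal/mol in the gas phase. The transition state in question joins C8, N5, O7, C3 and C2 in a ring of five reacting atoms. For acetonitrile, the conductor-like model lowers the barrier by 0.5 kcal/mol; SMD lowers it by 0.8 kcal/mol: the first counts as about the same as in the gas phase. For toluene, the conductor-like model lowers the barrier by 0.3 kcal/mol; SMD raises it by 0.1 kcal/mol: both count as about the same as in the gas phase. The cyano group on C8 and the nitro group on C2 end up on neighbouring ring atoms of the product. Acetonitrile and toluene leave the barrier about where the other does, 0.2 kcal/mol apart, both in the conductor-like model. Charges are IAO charges. The labelled atoms are C8, N5 and O7 of the nitrile oxide and C2 and C3 of the alkene: C8-C2 and O7-C3 form, C8-N5 goes from a triple to a double bond, and C2-C3 drops to a single bond. The labelled atoms bear 0.13 e less charge, whatever its sign, at the transition state than at the reactant end of the path. Of every 100 steps computed alike whose labelled atoms bear over 0.10 e less charge, signs aside, at the transition state, acetonitrile in the conductor-like model lowers the barrier in 31, leaves it about the same in 36 and raises it in 33: this step is one of the 36 with about the same barrier; in SMD acetonitrile lowers this step's barrier.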